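The forecaster saw only the two drawn reactants, the drawn product, the list of bonds that change and the method to be used; it saw no geometry, no energy and no bond order. The reaction is `FC(F)(F)[C:6]#[N+:4][O-:9].O=C[C:2](Cl)=[CH2:5]>>O=C[C@@:2]1(Cl)[C:6](C(F)(F)F)=[N:4][O:9][CH2:5]1`. As to the names used below, partner A is `[O-:9][N+:4]#[C:6]C(F)(F)F`, which bears N4, C6 and O9, and partner B is `[CH2:5]=[C:2](Cl)C=O`, which bears C2 and C5. In partner A a trifluoromethyl group sits on C6, which is drawn with a triple bond to N4, and N4 carries the formally negative O9. In partner B the atom C2 bears a chlorine atom and a formyl group, while C5 is a methylene end. Read off the drawing, C6-C2 forms and O9-C5 forms, so a five-membered ring closes in the product, with C2 now bonded to four non-hydrogen atoms. The ring of reacting atoms at the saddle point also counts five atoms, and the arrangement treated is the one with the formyl group's carbonyl s-cis to the reacting C2-C5 double bond.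

From these structures the forecaster reasoned toward a barrier. It reasoned that the trifluoromethyl group drains partner A and that the chloro and formyl groups drain partner B. Neither partner was thought to be a good donor, so the forecaster expected a poor frontier orbital match. The forecaster argued that C6 would also have a hard approach to the fully substituted C2, and it expected the barrier to sit somewhat above that of a plain case. For the lengths, the forecaster pictured O9 reaching the open methylene end with ease, so the bond to C5 should be the shorter one at the saddle point. The bond between C6 and C2 was expected to remain the longer one. The forecaster assumed that a ring closure of this type would release much energy, so the saddle point should come early.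

Now the computed geometry, beginning with the carbon-carbon contact. The optimised saddle point has a C6-C2 distance of 2.24 Å at the transition state, and the forecast of 2.35 Å for C6-C2 came out 0.11 Å too long, which counts as a hit. The contact of oxygen with the methylene end appears as an O9-C5 distance of 2.20 Å. The forecast of 2.15 Å for O9-C5 came out 0.05 Å too short, which counts as a hit. For reference, the finished ring shows a C6-C2 distance of 1.51 Å at the product end of the path and an O9-C5 distance of 1.44 Å. The stationary point carries a single imaginary frequency of 441i cm-1, and the path runs in one stage.

How much bonding exists at these distances is a matter of bond orders, for which charges are IAO charges and bond orders are Wiberg bond orders in the IAO basis, at B3LYP-D3(BJ)/def2-SVP. The analysis yields a C6-C2 bond order of 0.28 at the transition state and an O9-C5 bond order of 0.28. Within the two partners it yields a C6-N4 bond order of 2.10, a C2-C5 bond order of 1.55 and an O9-N4 bond order of 1.45. Measured against the whole change, the two forming bonds have made 29% of their change in bond order on average. On the position of the saddle point along the path, the blind forecast that the transition state would be early holds: the saddle point is early.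

The energies remain. Their convention is stated once: the level is B3LYP-D3(BJ)/def2-TZVP//B3LYP-D3(BJ)/def2-SVP in the gas phase and the energies are given in electronic energy, unless something else is named; a barrier is counted from the separated molecules. At the geometry's own method the climb can be divided between the partners: the 19.3 kcal/mol of electronic energy to distort partner A, the 5.8 kcal/mol of electronic energy to distort partner B and the electronic interaction energy of -16.1 kcal/mol between them add up to the barrier of 9.0 kcal/mol in electronic energy above the separated molecules at B3LYP-D3(BJ)/def2-SVP in the gas phase. The frontier orbitals of the separate molecules give a gap of 6.0 eV from the HOMO of partner A to the LUMO of partner B at B3LYP-D3(BJ)/def2-SVP and a gap of 6.6 eV from the HOMO of partner B to the LUMO of partner A at B3LYP-D3(BJ)/def2-SVP. The ring closure ends with a reaction energy in electronic energy between the separate, relaxed molecules of the two sides at B3LYP-D3(BJ)/def2-TZVP//B3LYP-D3(BJ)/def2-SVP in the gas phase that comes to -38.3 kcal/mol. With the refined single-point energies the calculation arrives at a 12.5 kcal/mol barrier in electronic energy above the separated molecules at B3LYP-D3(BJ)/def2-TZVP//B3LYP-D3(BJ)/def2-SVP in the gas phase. The blind forecast of 14.0 kcal/mol for the barrier in electronic energy above the separated molecules at B3LYP-D3(BJ)/def2-TZVP//B3LYP-D3(BJ)/def2-SVP in the gas phase came out 1.5 kcal/mol too high, which counts as a hit. For steps of this kind the more reliable ωB97M-V/def2-TZVP puts the reaction energy about 12 kcal/mol lower than B3LYP-D3(BJ)/def2-TZVP does, which would make it about -50 kcal/mol for this step. ωB97M-V/def2-TZVP also gives this step a barrier of 13.5 kcal/mol, though it may overshoot there.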